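`[CoH:3]<-1(<-[CH:1]([C@H](C)[C@H]([C@@H]2[C@@]3(C(=C)C(=O)C[C@@H]3CC2)O)O)=[CH2:2]1)(<-[C-]#[O+])(<-[P:4](c1ccccc1)(c1ccccc1)c1ccccc1)<-[C-]#[O+]`

The organic partner is a terminal alkene, C1-C2, held side-on by cobalt Co3. C1 carries a branched chain with a methyl group and a secondary hydroxyl, and that chain ends in a fused bicyclic ketone with a tertiary hydroxyl and an exocyclic methylene. Here is the step, from start to end: `[CoH:3]<-1(<-[CH:1]([C@H](C)[C@H]([C@@H]2[C@@]3(C(=C)C(=O)C[C@@H]3CC2)O)O)=[CH2:2]1)(<-[C-]#[O+])(<-[P:4](c1ccccc1)(c1ccccc1)c1ccccc1)<-[C-]#[O+]>>[Co:3](<-[P:4](c1ccccc1)(c1ccccc1)c1ccccc1)(<-[C-]#[O+])(<-[C-]#[O+])[C@H:1]([C@H](C)[C@H]([C@@H]1[C@@]2(O)[C@H](CC(=O)C2=C)CC1)O)[CH3:2]`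

What happens here is a hydride shift from cobalt to the end carbon of a bound alkene. In the starting complex Co3 holds triphenylphosphine and two carbon monoxide ligands. The same cobalt also carries H3 and the alkene. C2-H3 forms while Co3-H3 and Co3-C2 turn into an agostic contact. The drawing leaves it out, but at the end H3 and C2 are still held by Co3, an agostic contact. The origin of the coordinates and energies is a neural network potential, OrbMol v2; OrbMol v2 was fitted to ωB97M-V/def2-TZVPD, and a small network trained at this level on like steps corrected geometries and energies alike. The alkene starts lined up with the bond from Co3 to H3. At the start P4 stands beside H3 on Co3, and at the end it still stands beside H3.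

The forecaster saw the drawing, the kind of step, the method and a note on the starting form, but no number. The forecaster reasoned that nothing had to reorganise beyond a slide of H3 onto C2, and it judged hydride migration on a first-row metal easy, since the spherical orbital of hydrogen can keep bonding to both cobalt and carbon as it moves. It expected the carbon monoxide ligands to hold the barrier up a little, by withdrawing electron density and making the hydride less eager to leave. It also reasoned that C1 had to move toward the metal with its heavily branched substituent, adding crowding against the phenyl rings on P4. It judged the final alkyl electron-poor, with a weak, hindered bond from cobalt to a secondary carbon, and it weighed the strong new carbon-hydrogen bond against the loss of the alkene hold and of the metal-hydrogen bond. It expected the new methyl group to repay part of that through an agostic contact, with a nearby hydroxyl oxygen perhaps donating to the vacant site, and it settled on a step almost balanced and slightly uphill. From that balance it reasoned that the saddle point came early in the hydrogen transfer, with Co3-H3 only a little stretched and C2-H3 still well short of full bonding; that reasoning was mistaken, since by Hammond's postulate such a balance points to a central or slightly late saddle point.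

The zero is the starting minimum, with gas-phase electronic energy. The computation finds a saddle point 5.5 kcal/mol above the start. The barrier is that of a single initial conformer. For the barrier the guess stood at 9.0 kcal/mol, 3.5 kcal/mol too high. Counted from the start, the final form is 3.7 kcal/mol lower, and the step carries a return barrier of 9.2 kcal/mol. The forecast of 2.0 kcal/mol for end minus start lay 5.7 kcal/mol too high.

Now for the geometry around the moving hydrogen. C2-H3 moves from 1.63 Å at the top of the barrier to 1.16 Å in the final form. The guess of 1.70 Å for C2-H3 in the transition structure turned out 0.07 Å too long. Co3-H3 is 1.50 Å in the starting form, 1.49 Å at the top of the barrier and 1.73 Å in the final form. On Co3-H3 in the transition state the forecaster said 1.55 Å, which is 0.06 Å too long. Co3-C2 goes from 2.08 Å through 2.09 Å at the top of the barrier to 2.19 Å.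

The alkene carbons and the phosphine come next. C1-C2 passes from 1.39 Å through 1.41 Å at the top of the barrier to 1.50 Å. At the top of the barrier Co3-C1 is 2.08 Å, in the final form 1.97 Å. Co3-P4 runs from 2.18 Å in the starting form to 2.21 Å at the top of the barrier and to 2.24 Å in the final form. The angles complete the picture of the saddle point. At the top of the barrier the angle C1-Co3-H3 comes to 87°, and at the top of the barrier the angle Co3-H3-C2 comes to 84°.

Keep the following with these figures in your notes. All three points were calculated with paired spins, as a singlet. One arrangement of the ligands was computed. No other reactive group of the molecule was examined. Electronic energies include no zero-point energy, while a hydrogen moves in this step. Only this step of the cycle was calculated. The calculation did not choose which carbon ends on cobalt; the drawing set it.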